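Question: for the hydrogen shift `O[C:9]#[C:4][CH2:3]O>>[H]/[O+]=[C-:9]/[CH:4]=[CH:3]\O`, how does the computed barrier move when the level of theory is changed?

Answer: the bonds change in a ring of three atoms at the saddle point, made up of C3, C4 and H3. In the reactant `O[C:9]#[C:4][CH2:3]O`, H3 is bonded to C3, the carbon that also carries a hydroxyl group, and C4 is its neighbour, one end of the triple bond to C9. In the product `[H]/[O+]=[C-:9]/[CH:4]=[CH:3]\O`, the former H3 is bonded to C4. The bond C3-H3 breaks and the bond C4-H3 forms, all in the same step. Along with this, C3-C4 rises to a double bond, as does the bond from C9 to its oxygen, and the drawn triple bond C9-C4 drops to a single bond, which leaves C9 with a formal negative charge next to a positively charged oxygen. The atoms are otherwise linked as they were.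

The saddle point and the minima on both sides of it were optimised at B3LYP-D3(BJ)/def2-SVP in the gas phase; every other level enters as a single point on those geometries. As a convention, energies are given in electronic energy at B3LYP-D3(BJ)/def2-SVP in the gas phase, unless something else is named, and a barrier is counted from the minimum at the reactant end of the path.

Two things are open. What does the dispersion term do to the height of this barrier? And what does the step to a different level on the same set of geometries do to it?

On the dispersion term: at B3LYP-D3(BJ)/def2-SVP, in electronic energy, the D3(BJ) dispersion term moves the barrier, counted from the minimum at the reactant end of the path, by 0.2 kcal/mol, which counts as about the same. On the change of level: set against B3LYP-D3(BJ)/def2-SVP, ωB97M-V/def2-TZVP//B3LYP-D3(BJ)/def2-SVP raises the barrier, counted from the minimum at the reactant end of the path, by 3.2 kcal/mol, both in electronic energy in the gas phase.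

How high, then, is the barrier itself at each of the three levels? In the calculation, the barrier in electronic energy above the minimum at the reactant end of the path in the gas phase, always with the saddle point and the minima on both sides as optimised at B3LYP-D3(BJ)/def2-SVP, comes to 52.6 kcal/mol at B3LYP-D3(BJ)/def2-SVP, 52.8 kcal/mol at B3LYP/def2-SVP and 55.8 kcal/mol at ωB97M-V/def2-TZVP.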